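In `F[B-:5](F)([CH2:9][CH:4]=[CH2:1])[N+:3](Cc1cccnc1)=[CH2:2]`, B5 carries two fluorines, the allyl group through C9, and N3, and it bears the formal negative charge. N3 bears the formal positive charge, a pyridylmethyl group and a double bond to the methylene carbon C2. C1 is the terminal alkene carbon at the other end of the allyl group from B5. The step as drawn is `F[B-:5](F)([CH2:9][CH:4]=[CH2:1])[N+:3](Cc1cccnc1)=[CH2:2]>>F[B:5](F)[N:3](Cc1cccnc1)[CH2:2][CH2:1][CH:4]=[CH2:9]`. The step drawn here, read from left to right, is a transfer of the allyl group from boron to the imine carbon within the adduct of an allylborane with an imine, over a ring of six, giving an aminoborane. Comparing the two sides, C1-C2 forms and C9-B5 breaks. In the same step C4-C9 rises to a double bond, C1-C4 drops to a single bond, and N3-C2 drops to a single bond. The formal charges on B5 and N3 are absent from the product. The atoms B5, C9, C4, C1, C2 and N3 make up the reacting ring of six, and the transition state has the chair shape.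

How long are the forming and the breaking bond at the saddle point? The optimised transition state has 2.11 Å for C1-C2 and 1.79 Å for C9-B5 at the transition state. The ends of the path have C9-B5 at 1.63 Å at the reactant end of the path and C1-C2 at 1.54 Å at the product end of the path. Bond orders are Wiberg bond orders in the IAO basis and charges are IAO charges, at B3LYP-D3(BJ)/def2-SVP. How far has each of these two bonds come? C1-C2 has covered 42% of the way to its product bond order at the transition state, and C9-B5 has covered 28% of the way to its product bond order. Where between reactant and product does the saddle point lie? The two forming and breaking bonds have made 35% of their change in bond order on average, and this is an early transition state. What of the bonds along the rest of the ring? Within the allyl unit the calculation has C4-C9 with a bond order of 1.28 at the transition state and C1-C4 with a bond order of 1.48. Around the nitrogen stand N3-C2 with a bond order of 1.42 and B5-N3 with a bond order of 0.85. What happens to the charge at C2, the carbon that takes up the allyl group? The computed values are a charge of -0.05 e on C2 at the reactant end of the path and a charge of -0.09 e on C2 at the transition state. Is there an intermediate on the way? In the calculation, the path runs in one stage.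

Energies come next. The setting, unless another is named: electronic energy, ωB97M-V/def2-TZVP//B3LYP-D3(BJ)/def2-SVP, the gas phase, with a barrier measured from the reactant at its lowest located minimum. How high is the barrier? The calculation gives a 9.2 kcal/mol barrier in electronic energy above the reactant at its lowest located minimum at ωB97M-V/def2-TZVP//B3LYP-D3(BJ)/def2-SVP in the gas phase. Where does the step end? The aminoborane lies at the close of the path, with a -25.3 kcal/mol reaction energy in electronic energy between the reactant and the product, each at its lowest located minimum at ωB97M-V/def2-TZVP//B3LYP-D3(BJ)/def2-SVP in the gas phase.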